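`N#CC1=CC(=O)[CH:7]=[CH:10]C1=O.C[C:2](=[O:4])[O:8][OH:3]>>N#CC1=CC(=O)[C@H:7]2[C@@H:10](C1=O)[O:3]2.C[C:2]([OH:4])=[O:8]`

`N#CC1=CC(=O)[CH:7]=[CH:10]C1=O.FC(F)(F)[C:2](=[O:4])[O:8][OH:3]>>N#CC1=CC(=O)[C@H:7]2[C@@H:10](C1=O)[O:3]2.FC(F)(F)[C:2]([OH:4])=[O:8]`

Taken from left to right as drawn, the one reaction is an epoxidation of an alkene by a peracid (the Prilezhaev reaction) and so is the other.

Both the methyl member and the trifluoromethyl member have the same quinone on the left-hand side, a six-membered ring with two carbonyl groups and a cyano group, and the same epoxide on the right-hand side. Beside the quinone stands a peracid, and beside the epoxide a carboxylic acid. The ring of the epoxide is three-membered. Its oxygen, O3, is the terminal oxygen of the peracid's peroxide unit, where it carries H3. Its two carbons, C7 and C10, are the quinone ring carbons joined by the double bond that bears only hydrogens.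

In both reactions, C7-O3 and C10-O3 form, closing the epoxide ring, and H3-O4 forms. O3-H3 breaks, and O3-O8 breaks. C7-C10 drops to a single bond. O8-C2 rises to a double bond, and C2-O4 drops to a single bond.

The one group that is changed is the group on C2: a methyl group in the methyl member, a trifluoromethyl group in the trifluoromethyl member. On the left-hand side it sits on C2, an atom whose bonds to O4 and O8 change, and two atoms, C2 and O8, separate it from O3. C7 and C10 belong to the other molecule of that side. On the right-hand side it sits on C2 of the carboxylic acid, a molecule separate from the epoxide that holds C7, C10 and O3.

A reaction energy is, for both members, the difference between the separate, relaxed molecules of the two sides, left-hand side subtracted from right-hand side; gas phase and electronic energy are common to the four reaction energies; the four numbers rest on the structures optimised at B3LYP-D3(BJ)/def2-SVP; a difference of 1.0 kcal/mol or less is too close to call; above that, the lower reaction energy is the more negative or less positive one.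

For the reaction energy at B3LYP-D3(BJ)/def2-SVP the calculation returns -39.9 kcal/mol for the methyl member and -43.4 kcal/mol for the trifluoromethyl member, so that the trifluoromethyl member lies 3.5 kcal/mol lower.

The reaction energies at ωB97M-V/def2-TZVP are -43.4 kcal/mol (the methyl member) and -46.8 kcal/mol (the trifluoromethyl member); the difference comes to 3.4 kcal/mol, and the lower value belongs to the trifluoromethyl member.

Subtracting the methyl member's reaction energy from the trifluoromethyl member's gives the energy of a formal exchange: the trifluoromethyl member's reaction forwards, the methyl member's backwards.

Putting ωB97M-V/def2-TZVP in place of B3LYP-D3(BJ)/def2-SVP shifts the methyl member's reaction energy by -3.5 kcal/mol and the trifluoromethyl member's by -3.4 kcal/mol; the difference reads -3.5 kcal/mol at B3LYP-D3(BJ)/def2-SVP and -3.4 kcal/mol at ωB97M-V/def2-TZVP and so changes by 0.1 kcal/mol.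

Within the class (570 counted pairs from 412 reactions), a reaction energy shifts by 1.8 kcal/mol in the median, a difference by 0.2 kcal/mol (sizes only); eight in ten differences change by 0.5 kcal/mol at most; ranking is possible at B3LYP-D3(BJ)/def2-SVP for 314 pairs: at ωB97M-V/def2-TZVP the ranking comes out the same in 289, opposite in none, too close to call in 25; that count includes this pair.

In the case of one more pair from this class, the difference at B3LYP-D3(BJ)/def2-SVP serves as the estimate at ωB97M-V/def2-TZVP, to within 0.5 kcal/mol eight times out of ten; of the 314 ranked pairs the ranking survives in 289; one reaction energy alone shifts by 1.8 kcal/mol in the median, at least double the 0.2 kcal/mol of a difference; the accuracy of either level is not what these counts test.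

This pair's own difference changes by 0.1 kcal/mol between the two settings, within the rule's 0.5 kcal/mol; and the trifluoromethyl member keeps the lower reaction energy from B3LYP-D3(BJ)/def2-SVP to ωB97M-V/def2-TZVP.

How often such an estimate holds was counted on some computed cases of the class; for further cases it may hold less often.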